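As a synthetic chemist I start with what hangs on the atoms that have to react. The diazo compound `C[C:3](C)=[N+:9]=[N-:4]` carries two methyl groups on C3, and C3 is joined to N9, with N4 at the outer end of a chain of three atoms. As drawn, N9 has the formal plus charge and N4 the formal minus charge. N4 carries no group at all. The alkyne `COC(C[C:5]#[CH:6])OC` is terminal: C6 bears a hydrogen, and C5 carries a methylene group. Next to that methylene group sits a carbon with two methoxy groups, so C5 is the substituted end of the triple bond and C6 the bare end.

The product as drawn is `COC(C[C:5]1=[CH:6][N:4]=[N:9][C:3]1(C)C)OC`. As drawn, from left to right, this step is a 1,3-dipolar cycloaddition of a diazo compound to an alkyne.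

The drawing fixes which atom meets which: the outer nitrogen N4 is bonded to the bare end C6 in the product, and C3 to the substituted end C5. So two bonds form, C3-C5 and N4-C6. The product has a five-membered ring. Both methyl groups are still on C3, C5 keeps the side chain with the methoxy groups, and C6 keeps its hydrogen. C3-N9 drops to a single bond. C5-C6, triple in the alkyne, is drawn double in the product.

What I want from a calculation on this step is a place, a height and a view of the bonds along the way. Two conventions come first. As for the numbers, unless something else is named, an energy here is an electronic energy at B3LYP-D3(BJ)/def2-SVP in the gas phase and a barrier is counted from the complex of the two partners. By bond order is meant the Wiberg bond order in the IAO basis. Along the path the bonds change in one stage.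

Where does the transition state lie? The transition state comes at 33% of the stretch of the path in which the bonds change. How high does it stand? The calculation gives a barrier of 16.9 kcal/mol at B3LYP-D3(BJ)/def2-SVP in the gas phase, in electronic energy, above the complex of the two partners. Beside it stands a barrier of 17.7 kcal/mol at ωB97M-V/def2-TZVP//B3LYP-D3(BJ)/def2-SVP in the gas phase, in electronic energy, above the complex of the two partners. How far have the forming bonds changed at that point? At the transition state the two forming bonds stand, on average, at 25% of their change in bond order; under 40% counts as early and over 60% as late, so it is early; the per cent of the stretch measures something else, the place on the way.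

C3-C5 and N4-C6 are the bonds to look at there, and 33% into the stretch of the path in which the bonds change, the electronic energy at B3LYP-D3(BJ)/def2-SVP in the gas phase stands at 16.9 kcal/mol above the complex of the two partners; C3-C5 is 2.32 Å long (bond order 0.27), N4-C6 is 2.29 Å long (0.26). For C3-C5 and N4-C6 again, 96% into that stretch the energy stands at -36.9 kcal/mol; C3-C5 is 1.61 Å long (bond order 0.94), N4-C6 is 1.58 Å long (0.99). From the point at 96% of that stretch the energy has 14.4 kcal/mol yet to fall to the minimum at the product end of the path. The step comes with a reaction energy of -51.3 kcal/mol at B3LYP-D3(BJ)/def2-SVP in the gas phase, in electronic energy, between the minima at the two ends of the path.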